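`C[N-:4][N+:5]#[C:6]C(F)(F)F.CCC[CH:8]=[CH2:7]`

You have two bonds to make here, C6-C8 and N4-C7, and no bond drawn to break; read them off the reaction as drawn: `C[N-:4][N+:5]#[C:6]C(F)(F)F.CCC[CH:8]=[CH2:7]>>CCC[C@@H:8]1[C:6](C(F)(F)F)=[N:5][N:4](C)[CH2:7]1`. The step drawn here, read from left to right, is a 1,3-dipolar cycloaddition of a nitrile imine to an alkene. What are the two molecules? One, `C[N-:4][N+:5]#[C:6]C(F)(F)F`, is the nitrile imine, a chain of N4, N5 and C6, with the negative formal charge on N4 and the positive one on N5. N4 carries a methyl group and C6 a trifluoromethyl group. The other, `[CH2:7]=[CH:8]CCC`, is a terminal alkene: C7 is a methylene end, and C8 carries one hydrogen and a propyl chain. Which atom meets which? C6 bonds to C8, the carbon with the propyl chain, and N4 bonds to the methylene end C7. What becomes of the multiple bonds? C8-C7 drops to a single bond, and C6-N5 drops to a double bond. The product, `CCC[C@H:8]1[CH2:7][N:4](C)[N:5]=[C:6]1C(F)(F)F`, is a five-membered ring of C6, N5, N4, C7 and C8 with no formal charges, and C8 is a stereocentre, drawn in one configuration. Each barrier stands above the separated molecules; every barrier here is an electronic energy at B3LYP-D3(BJ)/def2-SVP; the structures are the gas-phase ones throughout, and a solvent model is laid on them in single-point calculations. This step's barrier is 2.2 kcal/mol in the gas phase and 3.2 kcal/mol in a conductor-like polarizable continuum model of toluene, a shift of +1.0 kcal/mol with the change of medium. In the class as counted, 217 steps, the median shift of the barrier is +1.2 kcal/mol; eight of ten lie between +0.8 kcal/mol and +1.7 kcal/mol; this step, itself counted, lies within that span. As for a further step of this class, add 1.2 kcal/mol to its barrier in the gas phase to estimate the one in the conductor-like model of toluene, plus or minus 0.5 kcal/mol, the farthest that the span runs from its median; the margin takes up the spread of the shift: how near a continuum model comes to a real solvent is another matter. Taking this step as the case, 2.2 kcal/mol plus 1.2 kcal/mol is 3.4 kcal/mol; computed in the conductor-like model of toluene, the barrier is 3.2 kcal/mol; the two lie 0.2 kcal/mol apart, inside the margin; with nothing added the gap would be 1.0 kcal/mol.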